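`CO[c:3]1o[cH:7][cH:1][cH:8]1.FC(F)[CH:9]=[O:2]`

Let us begin with what stands on the board. In the five-membered ring of the first molecule, C3 carries the methoxy group and sits next to the ring oxygen. C7, on the other side of that oxygen, carries a hydrogen, and C1 and C8 are the two carbons between C7 and C3. In the second molecule, C9 carries a hydrogen and the difluoromethyl group and is double-bonded to O2. The step as drawn is `CO[c:3]1o[cH:7][cH:1][cH:8]1.FC(F)[CH:9]=[O:2]>>CO[C@:3]12O[C@H:7]([CH:1]=[CH:8]1)[O:2][C@H:9]2C(F)F`. The step drawn here, read from left to right, is a hetero-Diels-Alder reaction of a diene with a heterodienophile.

Two bonds form, C3-C9 and C7-O2, and the reacting atoms make a ring of six atoms at the transition state. We are looking at the exo saddle point, with the difluoromethyl group as the reference group. Reading across the arrow, C8-C1 rises to a double bond, while C3-C8, C1-C7 and C9-O2 each drop to a single bond.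

Now our questions. How high is this saddle point? Does that number stay the same when we change the way the energy is computed, and when a continuum surrounds the molecules? And where does the step end?

We fix our terms here: energies are given in electronic energy at ωB97M-V/def2-TZVP//B3LYP-D3(BJ)/def2-SVP in the gas phase and a barrier is counted from the separated molecules, unless something else is named. On these terms, the calculation finds a barrier that comes to 20.1 kcal/mol in electronic energy above the separated molecules at ωB97M-V/def2-TZVP//B3LYP-D3(BJ)/def2-SVP in the gas phase.

Now we hold the geometries still and let the energy method change: the barrier in electronic energy above the separated molecules in the gas phase, always with the saddle point and the minima on both sides as optimised at B3LYP-D3(BJ)/def2-SVP, comes to 17.0 kcal/mol at B3LYP-D3(BJ)/def2-SVP, 15.8 kcal/mol at M06-2X/6-31G(d), 20.6 kcal/mol at M06-2X/def2-TZVP, 23.8 kcal/mol at ωB97X-D/def2-TZVP and 20.1 kcal/mol at ωB97M-V/def2-TZVP.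

We can set three of these beside the method that made the geometries. Set against B3LYP-D3(BJ)/def2-SVP, M06-2X/6-31G(d)//B3LYP-D3(BJ)/def2-SVP lowers the barrier, counted from the separated molecules, by 1.2 kcal/mol; both barriers are in electronic energy in the gas phase. Going on, set against B3LYP-D3(BJ)/def2-SVP, M06-2X/def2-TZVP//B3LYP-D3(BJ)/def2-SVP raises the barrier, counted from the separated molecules, by 3.6 kcal/mol; both barriers are in electronic energy in the gas phase. Then, set against B3LYP-D3(BJ)/def2-SVP, ωB97X-D/def2-TZVP//B3LYP-D3(BJ)/def2-SVP raises the barrier, counted from the separated molecules, by 6.8 kcal/mol; both barriers are in electronic energy in the gas phase.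

What does a continuum do to the number? Two models of one solvent come first. At B3LYP-D3(BJ)/def2-SVP, in electronic energy, a conductor-like polarizable continuum model of acetonitrile in place of the gas phase moves the barrier, counted from the separated molecules, by 0.6 kcal/mol: the two values count as about the same. Beside it, at B3LYP-D3(BJ)/def2-SVP, in electronic energy, the SMD (solvation model based on density) continuum model of acetonitrile in place of the gas phase moves the barrier, counted from the separated molecules, by 0.9 kcal/mol: the two values count as about the same.

We turn to a second solvent with the same pair of models. At B3LYP-D3(BJ)/def2-SVP, in electronic energy, a conductor-like polarizable continuum model of toluene in place of the gas phase moves the barrier, counted from the separated molecules, by 0.3 kcal/mol: the two values count as about the same. And at B3LYP-D3(BJ)/def2-SVP, in electronic energy, the SMD (solvation model based on density) continuum model of toluene in place of the gas phase moves the barrier, counted from the separated molecules, by 0.3 kcal/mol: the two values count as about the same.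

That leaves the end of the path, where the new ring system stands.

The step closes with a 1.9 kcal/mol reaction energy in electronic energy between the minima at the two ends of the path at ωB97M-V/def2-TZVP//B3LYP-D3(BJ)/def2-SVP in the gas phase.

The same path shows a 7.9 kcal/mol reaction energy in electronic energy between the minima at the two ends of the path at B3LYP-D3(BJ)/def2-SVP in the gas phase.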